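Which bonds have to be made and broken in `Cc1ccc([N:4]=[N+:2]=[N-:8])cc1.COC[CH:6]=[CH2:7]>>COC[C@H:6]1[N:4](c2ccc(C)cc2)[N:2]=[N:8][CH2:7]1`, and what can be said of its barrier?

Two bonds have to be made, N4-C6 and N8-C7. In the same step N4-N2 drops to a single bond, and C6-C7 drops to a single bond. As drawn, from left to right, this step is a 1,3-dipolar cycloaddition of an azide to an alkene.

Take the molecules one at a time. The azide, `Cc1ccc([N:4]=[N+:2]=[N-:8])cc1`, is a chain of three nitrogens, N4, N2 and N8. N4 carries a benzene ring, and that ring has a methyl group para to N4. N2 bears a formal plus charge and N8 a formal minus charge. The alkene, `[CH2:7]=[CH:6]COC`, has C7 as its methylene end, with two hydrogens. C6 carries one hydrogen and a methoxymethyl group. The new bonds join the nitrogen with the benzene ring to the alkene carbon with the methoxymethyl group, and the end nitrogen to the methylene end. The product, `COC[C@@H:6]1[CH2:7][N:8]=[N:2][N:4]1c1ccc(C)cc1`, has a five-membered ring made of N4, N2, N8, C7 and C6. N4 is bonded there to N2, to C6 and to the benzene ring. N2 and N8 carry no formal charges in the product, and a double bond joins them. C6 is drawn as a stereocentre with one definite configuration.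

Barriers are told in electronic energy, at B3LYP-D3(BJ)/def2-SVP; each barrier stands above the separated molecules; the structures are the gas-phase ones throughout, and a solvent model is laid on them in single-point calculations. From the gas phase to a conductor-like polarizable continuum model of toluene this step's barrier goes from 11.5 kcal/mol to 12.4 kcal/mol, a shift of +0.9 kcal/mol with the change of medium. With 759 steps of this class counted, the barrier shifts by a median of +0.9 kcal/mol, in eight of ten steps by +0.4 kcal/mol to +1.6 kcal/mol; this step is one of the counted; it lies within that span. With a further step of the class in view, the estimate of the barrier in the conductor-like model of toluene is the value in the gas phase plus 0.9 kcal/mol; the margin on that is 0.7 kcal/mol, the farthest that the span runs from its median; the margin is as wide as the shift scatters in the class and says nothing of a model's accuracy; the margin of this class is larger than half of its median shift (0.7 kcal/mol against 0.9 kcal/mol): in eight of ten counted steps the barrier shifts the same way, by +0.4 kcal/mol at one end and +1.6 kcal/mol at the other. Put to this step, the rule gives 11.5 kcal/mol plus 0.9 kcal/mol, or 12.4 kcal/mol: to the tenth the barrier computed in the conductor-like model of toluene; the barrier in the gas phase, left as it is, lies 0.9 kcal/mol from the value computed in the conductor-like model of toluene. B3LYP-D3(BJ)/def2-SVP puts this step's gas-phase barrier too low: on the same geometries ωB97M-V/def2-TZVP gives 18.5 kcal/mol.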